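`CC(C)(C)[N:7]=[N+:4]=[N-:8].C[C:6]#[C:9]Br`

Two bonds have to be made: N7-C6 forms and N8-C9 forms, each joining a nitrogen atom of one molecule to a carbon atom of the other. No bond breaks outright: every pair of atoms joined in the reactants stays joined in the product. In the same step, N7-N4 drops to a single bond and C6-C9 drops to a double bond.

The nitrogen partner is tert-butyl azide, `CC(C)(C)[N:7]=[N+:4]=[N-:8]`, a chain of three nitrogen atoms. N7 is the end of the chain that carries the tert-butyl group, N4 is the central atom with the formal positive charge, and N8 is the terminal atom with the formal negative charge and no substituent. The carbon partner is bromopropyne, `C[C:6]#[C:9]Br`, three carbon atoms and one bromine atom. Its triple bond has two different ends: C6 bears the methyl group and C9 bears the bromine atom. Neither alkyne carbon carries a hydrogen atom.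

The azide and the alkyne each have two different ends, so two pairings of ends can be drawn. The reaction discussed here is the one in which the substituted nitrogen meets the methyl-bearing carbon and the terminal nitrogen meets the bromine-bearing carbon.

The product, `CC(C)(C)[n:7]1[n:4][n:8][c:9](Br)[c:6]1C`, is a triazole. Its ring has five atoms, in the order N7, N4, N8, C9, C6, with the three nitrogen atoms in a row. Every group stays on the atom that carried it: the tert-butyl group on N7, the methyl group on C6, the bromine atom on C9. In the ring, the tert-butyl and methyl groups stand on neighbouring atoms, and so do the methyl group and the bromine atom. The product is drawn with the formal charges of the azide gone.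

For this reaction's class there is a card, counted over 56 reactions that we computed ourselves; as drawn, each is a 1,3-dipolar cycloaddition of an azide to an alkyne, and each has a path that joins its two ends; all of them pair an azide with an internal alkyne or ethyne. The level is ωB97M-V/def2-TZVP//B3LYP-D3(BJ)/def2-SVP in the gas phase, the energies are electronic, and a barrier counts from the separated molecules. From 15.1 kcal/mol to 21.6 kcal/mol run the middle eight tenths of the card's barriers; the median of all is 20.0 kcal/mol. How far such an estimate carries, the members show: left out in turn and given the median of the others, they are missed by 2.0 kcal/mol on the mean; for 75% of them the estimate lies within two kcal/mol. This reaction's own estimate, made without it, is 19.9 kcal/mol. Computed for this reaction itself, the barrier is 22.8 kcal/mol. That lies over the upper end of the span of the card's middle eight tenths. At 2.9 kcal/mol too low, the estimate's miss is larger than the card's mean error of 2.0 kcal/mol. At the saddle point, for N7-C6 eight of ten of the card's reactions have 2.15 Å to 2.30 Å, the card estimates 2.23 Å, and the calculation gives 2.29 Å; for N8-C9 eight of ten of the card's reactions have 2.12 Å to 2.25 Å, the card estimates 2.16 Å, and the calculation gives 2.12 Å. As judged by how far its bonds have changed, the saddle point is early.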